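Here are the bonds to be made and changed, read by their atom labels off the reaction as drawn: `O=C[C:1]#[N+:6][S-:8].CC(C)C(=O)[CH:4]=[CH2:3]>>CC(C)C(=O)[C@@H:4]1[S:8][N:6]=[C:1](C=O)[CH2:3]1`. As drawn, from left to right, this step is a 1,3-dipolar cycloaddition of a nitrile sulfide to an alkene. The two new bonds are C1-C3 and S8-C4. Nothing is broken outright in the drawing: C1-N6 drops to a double bond from the triple bond of the starting molecule, and C3-C4 drops to a single bond.

The nitrile sulfide `O=C[C:1]#[N+:6][S-:8]` is a short open chain. An aldehyde group stands on C1, and C1 is triple-bonded to N6. N6 carries the formal positive charge. S8, bonded to N6 alone, stands at the end of the chain and carries the formal negative charge. The alkene `[CH2:3]=[CH:4]C(=O)C(C)C` is an isopropyl vinyl ketone. C3 is its methylene end, with two hydrogens and C4 as its only neighbours. C4 bears one hydrogen and the ketone carbon, and that ketone carbon carries the isopropyl group.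

The drawing pairs the ends in one definite way: the carbon end of the nitrile sulfide goes to the methylene end of the alkene, and the sulfur end goes to the carbon that bears the ketone. The aldehyde and ketone groups take no part in any bond change.

What is new in the product `CC(C)C(=O)[C@H:4]1[CH2:3][C:1](C=O)=[N:6][S:8]1` is a five-membered ring of S8, N6, C1, C3 and C4, with no formal charges left. C1 now bears the aldehyde and a double bond to N6, and C4, drawn with one configuration, bears the ketone, S8 and its hydrogen.

Electronic energies in the gas phase, barriers from the complex of the two partners; both levels on geometries from B3LYP-D3(BJ)/def2-SVP. From the separated molecules this step's barrier at M06-2X/def2-TZVP reads 1.1 kcal/mol; they first bind to a complex 9.0 kcal/mol below them, and from that complex the barriers here are counted. This step's barrier reads 10.1 kcal/mol at M06-2X/def2-TZVP and 9.6 kcal/mol at ωB97M-V/def2-TZVP, a move by -0.5 kcal/mol. Among the 667 steps of its class computed alike the median move is -0.9 kcal/mol; between -1.5 kcal/mol and -0.3 kcal/mol lie eight of ten: this step lies inside that span. The barrier at M06-2X/def2-TZVP with the class's median added came within 0.6 kcal/mol of the barrier at ωB97M-V/def2-TZVP in eight of ten or more of these steps: allow for as much on a next step of the class. On this step itself 10.1 kcal/mol with the median added gives 9.2 kcal/mol, 0.4 kcal/mol from the 9.6 kcal/mol at ωB97M-V/def2-TZVP: within that allowance; without the median added the miss is 0.5 kcal/mol; this step is one of the 667 steps counted.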